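The forecaster had the two drawn structures, the bonds that change, and the method that was going to be used. It had no energy, no distance and no optimised geometry. The starting material is `[CH2:2]=[CH:6][CH2:10][O:5][c:3]1[cH:1][cH:11][cH:4]cc1C(N)=O`, a benzene ring that carries an allyloxy group on C3 and a primary amide group on the neighbouring ring carbon. The product is `[CH2:10]=[CH:6][CH2:2][C@H:1]1[CH:11]=[CH:4]C=C(C(N)=O)[C:3]1=[O:5]`, in which the allyl group sits on C1 and the oxygen O5 belongs to a ring ketone.

What must happen can be read off the drawings. C1-C2 forms and O5-C10 breaks. C3-O5 rises to a double bond, and so does C10-C6, while C6-C2 drops to a single bond. With labels the step is `NC(=O)c1c[cH:4][cH:11][cH:1][c:3]1[O:5][CH2:10][CH:6]=[CH2:2]>>NC(=O)C1=C[CH:4]=[CH:11][C@H:1]([CH2:2][CH:6]=[CH2:10])[C:3]1=[O:5]`. The atoms C1, C3, O5, C10, C6 and C2 make up a ring of six at the transition state, which has the chair shape.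

How high should the barrier be? The forecaster reasoned that the main cost would be the loss of the benzene ring's special stabilisation. It thought that the reorganising bonds would pay back only part of this cost at the transition state. It expected the amide group to hold on to O5 through one of its amino hydrogens in the starting material, which should push the barrier up. The unsubstituted allyl group was thought to offer no help.

What should the saddle point look like? The forecaster expected the breaking of the carbon-oxygen bond to run ahead of the making of the carbon-carbon bond. It therefore guessed a stretched ether bond and a new bond that would still be long. The forecaster concluded that the transition state would be central.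

Now the geometry. At the optimised saddle point the new bond appears as C1-C2 measuring 2.26 Å at the transition state, against C1-C2 measuring 1.57 Å at the product end of the path. The blind forecast of 2.25 Å for C1-C2 at the transition state was 0.01 Å too short, which counts as a hit.

The ether bond comes next. It starts as O5-C10 measuring 1.44 Å at the reactant end of the path, and the saddle point has O5-C10 measuring 2.16 Å at the transition state. For this distance, the forecast of 1.95 Å for O5-C10 was 0.21 Å too short.

How far have the two bonds come? A word on definitions is needed here: the charges are IAO charges and the bond orders are of Wiberg's kind, in the IAO basis, at B3LYP-D3(BJ)/def2-SVP. By that measure C1-C2 has made 35% of its change in bond order at the transition state, whereas O5-C10 has made 70% of its change in bond order. The bond orders themselves show C1-C2 with a bond order of 0.33 and O5-C10 with a bond order of 0.28. The calculation also finds that along the path C1-C2 lags behind O5-C10, and that the path has a single stage. The vibration that carries the molecule over the top has a single imaginary frequency of 342i cm-1.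

Where on the path does the saddle point stand? In the computed bond orders, the two forming and breaking bonds have made 53% of their change in bond order on average at the transition state. The blind forecast that the transition state would be central holds: the transition state is central.

The energy remains. The convention is this: barriers are counted from the minimum at the reactant end of the path; unless something else is named they are given in electronic energy, in the gas phase, at ωB97M-V/def2-TZVP//B3LYP-D3(BJ)/def2-SVP. From end to end the step has a reaction energy in electronic energy between the minima at the two ends of the path at ωB97M-V/def2-TZVP//B3LYP-D3(BJ)/def2-SVP in the gas phase that comes to 5.5 kcal/mol. The geometry method itself yields a barrier in electronic energy above the minimum at the reactant end of the path at B3LYP-D3(BJ)/def2-SVP in the gas phase that comes to 27.2 kcal/mol. With the reference method the climb is a barrier in electronic energy above the minimum at the reactant end of the path at ωB97M-V/def2-TZVP//B3LYP-D3(BJ)/def2-SVP in the gas phase that comes to 34.5 kcal/mol. As to the height, the blind forecast of 33.0 kcal/mol for the barrier in electronic energy above the minimum at the reactant end of the path at ωB97M-V/def2-TZVP//B3LYP-D3(BJ)/def2-SVP in the gas phase was 1.5 kcal/mol too low, which counts as a hit.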